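Two structures open this case: `CO[C:6](=O)[C@@:3]1(C)[CH:4]=[CH:9][C:2](Br)=[CH:7]1>>CO[C:6](=O)[C@@H:4]1[C:3](C)=[CH:7][C:2](Br)=[CH:9]1`. The forecaster reasoned that a carbonyl-bearing group should migrate more readily than an alkyl group, because its pi system could interact with the ring carbons at both ends of the move.

The drawing itself fixes what has to change. The ring has five carbons, C3, C4, C9, C2 and C7. C3 is quaternary: it bears a methyl group and the ester group, which is attached through C6. In the reactant the ring double bonds are C4-C9 and C2-C7, and the bromine stands on C2. In the same step C6-C3 breaks and C6-C4 forms, and C4 ends up bearing the ester group and a hydrogen. C3-C7 and C9-C2 each rise to a double bond, while C4-C9 and C2-C7 each drop to a single bond. The methyl group stays on C3, and the bromine stays on C2.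

As drawn, from left to right, this step is a [1,5]-sigmatropic shift of an acyl group around a cyclopentadiene ring.

The forecaster pictured a bridged arrangement in which C6 would be partly bound to C3 and C4 at once. The forecaster argued that the methyl group on C3 should make that carbon more willing to release the ester group. The product was expected to be slightly more stable than the reactant. The forecaster concluded that both of these effects should bring the barrier down somewhat. Both distances to C6 were expected to be long and close to equal at the transition state. The breaking bond C6-C3 was expected to be a little shorter than the forming bond C6-C4, since the forecaster thought the product favoured and the forming bond still incomplete. Energetics close to thermoneutral and bonding shared evenly between the two sides should give a central transition state, the forecaster concluded.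

The calculation can now speak to each of these points. Throughout, the level is ωB97M-V/def2-TZVP//B3LYP-D3(BJ)/def2-SVP in the gas phase, the energies are given in electronic energy and a barrier is counted from the reactant at its lowest located minimum, unless something else is named. The first question is how high the climb stands. The calculation gives a 30.9 kcal/mol barrier at ωB97M-V/def2-TZVP//B3LYP-D3(BJ)/def2-SVP in the gas phase, in electronic energy, above the reactant at its lowest located minimum. The blind forecast of 27.0 kcal/mol for the barrier in electronic energy above the reactant at its lowest located minimum at ωB97M-V/def2-TZVP//B3LYP-D3(BJ)/def2-SVP in the gas phase came out 3.9 kcal/mol too low. For the step as a whole, the two ends of the path are separated by a reaction energy of -3.3 kcal/mol at ωB97M-V/def2-TZVP//B3LYP-D3(BJ)/def2-SVP in the gas phase, in electronic energy, between the reactant and the product, each at its lowest located minimum. The path has a single stage, and its saddle point has a single imaginary frequency of 616i cm-1.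

The geometry of that saddle point comes next, beginning with the bond that breaks. The optimised structures have C6-C3 measuring 1.53 Å at the reactant end of the path and C6-C3 measuring 1.91 Å at the transition state. The forecast of 2.15 Å for C6-C3 came out 0.24 Å too long. The bond that forms is best read from the far end of the path, with C6-C4 measuring 1.52 Å at the product end of the path. At the saddle point the structure has C6-C4 measuring 1.91 Å at the transition state. The forecast of 2.22 Å for C6-C4 came out 0.31 Å too long. C6-C4 at the transition state, 1.91 Å, and C6-C3, 1.91 Å, are about the same. The motion across the saddle point involves both bonds: C6-C4 makes up 51% of the stretching of the two forming and breaking bonds in the imaginary mode, and C6-C3 makes up 49% of the stretching of the two forming and breaking bonds in the imaginary mode.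

Electronic structure offers a further view of the same point. Here, charges are IAO charges and bond orders are Wiberg bond orders in the IAO basis, at B3LYP-D3(BJ)/def2-SVP. The migrating carbon appears as C6 with a charge of 0.52 e at the reactant end of the path and as C6 with a charge of 0.51 e at the transition state. Its old partner appears as C3 with a charge of -0.01 e at the reactant end of the path and as C3 with a charge of 0.02 e at the transition state, and its new partner as C4 with a charge of -0.14 e at the reactant end of the path and as C4 with a charge of -0.14 e at the transition state.

The two bonds at the migrating carbon carry a bond order of 0.42 for C6-C4 and a bond order of 0.42 for C6-C3. Around the ring, the saddle point has a bond order of 1.31 for C3-C7 and a bond order of 1.39 for C9-C2. The ring also carries a bond order of 1.36 for C4-C9 and a bond order of 1.43 for C2-C7.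

What remains is the distance travelled along the path. C6-C4 has covered 44% of the way to its product bond order, and C6-C3 has covered 55% of the way to its product bond order. On average the two forming and breaking bonds stand at 49% of their change in bond order, and the calculation has a synchronicity of 0.89 at the transition state. On the position of the saddle point, the blind forecast that the transition state would be central holds: this is a central transition state.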